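Student: Which atoms of these two molecules join in this step, and what sits on each of them?

Tutor: Start with the groups on and next to the reacting atoms in the step as drawn, `O=c1o[cH:2][c:3](C(F)(F)F)[cH:7][cH:8]1.CS[C:1]#[CH:5]>>CS[C:1]1=[CH:5][C@H:8]2C(=O)O[C@@H:2]1[C:3](C(F)(F)F)=[CH:7]2`.

As drawn, from left to right, this step is a Diels-Alder reaction of a 2-pyrone with an alkyne.

The pyrone is a six-membered ring of five carbons and one oxygen, with a carbonyl oxygen on the ring carbon beside that ring oxygen. In it, C2 carries one hydrogen and is bonded to the ring oxygen, and its neighbour C3 carries the trifluoromethyl group. C8 carries one hydrogen and is bonded to the carbonyl carbon. C7 stands between C3 and C8 and carries one hydrogen. The partner is a small alkyne: C1 carries the methylthio group through its sulfur atom, and C5 carries one hydrogen.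

The product is a single bicyclic lactone. Two bonds form: C8-C5 and C2-C1. The carbon with the methylthio group is thus bonded to the carbon beside the ring oxygen, and the carbon with the hydrogen is bonded to the carbon beside the carbonyl group. No bond breaks as drawn. C3-C2 drops to a single bond, C8-C7 drops to a single bond, and C7-C3 rises to a double bond. C5-C1, a triple bond in the alkyne, stands as a double bond in the product. C2 and C8 are the two bridgeheads of the product, and each keeps its hydrogen.

Each reaction energy is taken between the separate, relaxed molecules of the two sides; the comparison is of electronic energies in the gas phase; one set of geometries, optimised at B3LYP-D3(BJ)/def2-SVP, serves both levels.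

The reaction energy of this step is -38.0 kcal/mol at M06-2X/def2-TZVP, -42.6 kcal/mol at ωB97M-V/def2-TZVP; that is a shift of -4.6 kcal/mol.

Within the class, over 389 counted steps, the shift has a median of -4.9 kcal/mol, eight of ten from -5.9 kcal/mol to -4.3 kcal/mol; among those counted, this step lies inside that span.

On a further step of the class, the estimate of the reaction energy at ωB97M-V/def2-TZVP is the value at M06-2X/def2-TZVP less 4.9 kcal/mol, with a margin of 1.0 kcal/mol, that span's farthest reach from its median; what the margin covers is the shift's spread among the counted steps, not the error of either level.

On this step: -38.0 kcal/mol less 4.9 kcal/mol gives -42.9 kcal/mol, against -42.6 kcal/mol at ωB97M-V/def2-TZVP, 0.3 kcal/mol away, inside the margin.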